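We write the step on the board: `C[N-:3][N+:6]#[C:1]c1ccc(F)cc1.C[C:4]#[CH:7]>>C[n:3]1[n:6][c:1](-c2ccc(F)cc2)[cH:7][c:4]1C`. Two bonds have to be made, C1-C7 and N3-C4. Nothing is broken outright, yet three bonds of the reactants end up inside a new ring. C1-N6 is drawn as a triple bond on the left, and C7-C4 is drawn as a triple bond too. N3 is drawn with a negative charge and carries a methyl group, N6 is drawn with a positive charge, and C1 carries the fluorophenyl group. On the alkyne, C4 carries the methyl group and C7 its hydrogen. On the right, N3, N6, C1, C7 and C4 make up a five-membered ring. So the two molecules have to join at both ends, C1 to C7 and N3 to C4. As drawn, from left to right, this step is a 1,3-dipolar cycloaddition of a nitrile imine to an alkyne.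

We found the saddle point and the minima on both sides by optimising at B3LYP-D3(BJ)/def2-SVP, and at that saddle point the reacting atoms form a ring of five atoms. The other two levels, M06-2X/6-311+G(d,p) and ωB97M-V/def2-TZVP, are single points on those same geometries. Our questions are plain ones. How high does the saddle point stand above the two separated molecules? How far does that number differ from one level to the next? And how much energy lies between the two sides of the drawn reaction? Before we write any number, we fix the convention. The level is B3LYP-D3(BJ)/def2-SVP in the gas phase and the energies are given in electronic energy, unless something else is named; a barrier is counted from the separated molecules.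

We begin with the differences, taking the levels in the order we named them. Going from B3LYP-D3(BJ)/def2-SVP to M06-2X/6-311+G(d,p)//B3LYP-D3(BJ)/def2-SVP, in electronic energy in the gas phase, raises the barrier, counted from the separated molecules, by 3.7 kcal/mol. The second entry on our list is next, and going from B3LYP-D3(BJ)/def2-SVP to ωB97M-V/def2-TZVP//B3LYP-D3(BJ)/def2-SVP, in electronic energy in the gas phase, raises the barrier, counted from the separated molecules, by 4.0 kcal/mol.

With those differences on the board, we write the barriers themselves. On the geometries optimised at B3LYP-D3(BJ)/def2-SVP, the saddle point's and those of the minima on both sides, the barrier in electronic energy above the separated molecules in the gas phase comes to 5.3 kcal/mol at B3LYP-D3(BJ)/def2-SVP, 9.0 kcal/mol at M06-2X/6-311+G(d,p) and 9.3 kcal/mol at ωB97M-V/def2-TZVP.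

That leaves the two sides of the reaction, the two relaxed molecules on the left and the ring on the right. The calculation gives a -111.9 kcal/mol reaction energy in electronic energy between the separate, relaxed molecules of the two sides at B3LYP-D3(BJ)/def2-SVP in the gas phase. The second entry is a -111.7 kcal/mol reaction energy in electronic energy between the separate, relaxed molecules of the two sides at M06-2X/6-311+G(d,p)//B3LYP-D3(BJ)/def2-SVP in the gas phase. The third entry is a -113.7 kcal/mol reaction energy in electronic energy between the separate, relaxed molecules of the two sides at ωB97M-V/def2-TZVP//B3LYP-D3(BJ)/def2-SVP in the gas phase.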